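`C[C:8](=O)[CH2:4]C[C:5](=O)[O:7]O`

The bonds that have to be made and broken lie among C4, C5, O7 and C8 in the labelled reaction `C[C:8](=O)[CH2:4]C[C:5](=O)[O:7]O>>O=[C:5]1C[CH2:4]1.C[C:8](=O)[O:7]O`. The steps classed with this one are steps that start from one molecule, taken from two public data sets and computed anew; they share one pattern of bonds with it: a carbon-carbon bond forms, a carbon-oxygen bond forms, a carbon-carbon bond breaks and a carbon-oxygen bond breaks. Membership goes by the changing bonds and by which of them share an atom, not by what else the molecule bears; the largest member has 10 non-hydrogen atoms. The reactant `C[C:8](=O)[CH2:4]C[C:5](=O)[O:7]O` is one open chain of five carbon atoms, with a ketone near one end and a peroxy acid group at the other. C8 is the ketone carbon: it carries the methyl group and the carbonyl oxygen, and it is bonded to the methylene carbon C4. C4 is joined through one further methylene group to C5, the carbonyl carbon of the peroxy acid group. C5 bears its carbonyl oxygen and O7, and O7 bears the hydroxyl group. Two bonds form, C4-C5 and C8-O7, and two break, C4-C8 and C5-O7. At the saddle point C4, C5, O7 and C8 form a ring of four atoms. The step gives two molecules. The new ring of `O=[C:5]1C[CH2:4]1` has three carbon atoms and carries a carbonyl group. In that molecule C4 now bears C5 in place of C8. The second product, `C[C:8](=O)[O:7]O`, is a peroxy acid in which C8 now bears O7 in place of C4. Barriers from the minimum at the reactant end of the path, in electronic energy, in the gas phase, on geometries optimised at B3LYP-D3(BJ)/def2-SVP. -1.0 kcal/mol: by so much this step's barrier moves from B3LYP/def2-SVP, 88.7 kcal/mol, to B3LYP-D3(BJ)/def2-SVP, 87.7 kcal/mol. Eight of ten of the 95 steps of its class computed alike show a move between -1.2 kcal/mol and 0.0 kcal/mol, with a median of -0.6 kcal/mol: this step lies inside that span. The barrier at B3LYP-D3(BJ)/def2-SVP of a next step computed alike is estimated by its barrier at B3LYP/def2-SVP with the class's median added, give or take 0.6 kcal/mol: eight of ten or more of the counted steps lay inside. Taken as it is, this step's barrier at B3LYP/def2-SVP misses the one at B3LYP-D3(BJ)/def2-SVP by 1.0 kcal/mol; the sum with the median, 88.1 kcal/mol, is 0.4 kcal/mol off, within the allowance. This step is one of the 95 steps counted.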